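The forecaster could see the drawing of the step, the bonds that change, the level and the medium, and it could see no number from the calculation. The step as drawn is `CC[c:6]1[n:2][n:7][cH:5][n:3][n:10]1.[CH:8]#[CH:4]>>CC[C@@:6]12[N:2]=[N:7][C@@H:5]([N:3]=[N:10]1)[CH:4]=[CH:8]2`. The step drawn here, read from left to right, is a Diels-Alder reaction of an azine with an alkyne. Partner A is `CC[c:6]1[n:2][n:7][cH:5][n:3][n:10]1`, which bears N2, N3, C5, C6, N7 and N10, and partner B is `[CH:8]#[CH:4]`, which bears C4 and C8.

Start with what the drawing offers. The six-membered ring of partner A holds four nitrogen atoms and two carbon atoms, C5 and C6. C5 bears a hydrogen, and C6 bears the ethyl group. Partner B brings the triple bond C8-C4, which is a double bond on the right-hand side. The bonds C6-C8 and C5-C4 form, and C6 and C5 end up joined by three bridges of two atoms each: N2-N7, N10-N3 and C8-C4.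

From the ring the forecaster reasoned that its four nitrogen atoms would draw density out of C5 and C6. It reasoned that plain acetylene would give only a moderate orbital match with this ring. It expected the ethyl group on C6 to push density into the ring and to raise its filled levels slightly. The forecaster concluded that the barrier would stand somewhat above that of a strongly electron-poor ring.

The forecaster expected the two new bonds to differ at the transition state. C4 should reach C5 with ease, since C5 carries only hydrogen. The forecaster reasoned that the ethyl group would shield C6 and that C6 would be the richer terminus in electrons, so that C6-C8 would stay the longer bond. The forecaster argued that two strong new bonds would make the step strongly downhill. A step like that should have an early transition state with both new bonds still long.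

Now to the optimised saddle point. Its structure shows C6-C8 measuring 2.19 Å at the transition state. The forecast of 2.32 Å for C6-C8 turned out 0.13 Å too long, which counts as a hit. The other forming contact shows C5-C4 measuring 2.16 Å. The forecast of 2.15 Å for C5-C4 turned out 0.01 Å too short, which counts as a hit. Side by side, C6-C8 at the transition state, 2.19 Å, and C5-C4, 2.16 Å, are about the same. The finished bicycle has C6-C8 measuring 1.49 Å at the product end of the path and C5-C4 measuring 1.49 Å.

Distances alone give only part of the story of the bonds, and electron sharing gives the rest. Here the charges are IAO charges and the bond orders are of Wiberg's kind, in the IAO basis, at B3LYP-D3(BJ)/def2-SVP. In the calculation, the bond order of C6-C8 at the transition state, 0.31, and that of C5-C4, 0.33, are about the same. C6-C8 has covered 30% of the way to its product bond order at the transition state, and C5-C4 has covered 31% of the way to its product bond order. The two forming bonds have made 31% of their change in bond order on average. C5-C4 and C6-C8 are about equally far along at the transition state, with a synchronicity of 0.98 at the transition state. The old triple bond stands at a bond order of 2.56 for C8-C4 at the transition state, and the two nitrogen bridges show a bond order of 1.59 for N2-N7 and a bond order of 1.59 for N10-N3. On the position of the saddle point along the path, the blind forecast that the transition state would be early holds: the transition state is early. The path has a single stage.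

That leaves the energy of the climb. For the figures from here on, unless the sentence names something else, read every energy as electronic energy at ωB97M-V/def2-TZVP on geometries from B3LYP-D3(BJ)/def2-SVP in the gas phase and every barrier as measured from the separated molecules. The frontier orbitals come in as a pair of gaps: the gap from the HOMO of partner B to the LUMO of partner A at B3LYP-D3(BJ)/def2-SVP, 5.0 eV, is smaller than the gap from the HOMO of partner A to the LUMO of partner B at B3LYP-D3(BJ)/def2-SVP, 7.5 eV. Some charge moves between the molecules: partner B has given up 0.07 e of charge at the transition state, and partner A has taken up 0.07 e of charge at the transition state.

Bending both molecules into their saddle-point shapes has a price. The electronic distortion energy of partner A at B3LYP-D3(BJ)/def2-SVP in the gas phase, 18.0 kcal/mol, is larger than that of partner B, 8.7 kcal/mol. Against that price stands an electronic interaction energy of -13.2 kcal/mol between the two distorted partners at the transition state at B3LYP-D3(BJ)/def2-SVP in the gas phase.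

For the step as a whole, the calculation arrives at a reaction energy that comes to -40.6 kcal/mol between the separate, relaxed molecules of the two sides, in electronic energy at ωB97M-V/def2-TZVP//B3LYP-D3(BJ)/def2-SVP in the gas phase.

Last comes the height of the climb itself. Keeping the structures of the saddle point and of the minima on both sides as B3LYP-D3(BJ)/def2-SVP gave them, the barrier in electronic energy above the separated molecules in the gas phase is 13.6 kcal/mol at B3LYP-D3(BJ)/def2-SVP, 16.3 kcal/mol at B3LYP-D3(BJ)/def2-TZVP, 17.0 kcal/mol at M06-2X/def2-TZVP, 17.1 kcal/mol at ωB97X-D/def2-SVP and 17.5 kcal/mol at ωB97M-V/def2-TZVP. The blind forecast of 21.0 kcal/mol for the barrier in electronic energy above the separated molecules at ωB97M-V/def2-TZVP//B3LYP-D3(BJ)/def2-SVP in the gas phase turned out 3.5 kcal/mol too high.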